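`CC[CH:8]=[C:5]=O.CO[CH:6]=[C:9]=O`

Student: When people quote "the barrier" for this step, which number do they actually mean?

Tutor: Let us start with the bonds, before any energy. C8-C9 forms and C5-C6 forms, and these two new bonds join `CC[CH:8]=[C:5]=O` to `CO[CH:6]=[C:9]=O`. C8-C5 drops to a single bond, and C6-C9 drops to a single bond. The ethyl group stays on C8 and the methoxy group stays on C6, while C5 and C9 each keep their oxygen as a carbonyl group. The product ring holds four carbon atoms. As drawn, from left to right, this step is a [2+2] cycloaddition of two ketenes to a cyclobutane-1,3-dione.

That describes the atoms, and it leaves several things open. How high is the saddle point between these molecules and the product? Does that height stay one number when we change the kind of energy? What about the level of theory, and the medium?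

We need a convention before any value. Unless something else is named, an energy here is an electronic energy at ωB97M-V/def2-TZVP on geometries from B3LYP-D3(BJ)/def2-SVP in the gas phase, and a barrier is counted from the separated molecules. On those terms the step carries a barrier in electronic energy above the separated molecules at ωB97M-V/def2-TZVP//B3LYP-D3(BJ)/def2-SVP in the gas phase that comes to 9.7 kcal/mol. That is our starting value, and from it we can walk through the other kinds of energy.

The next kind brings a barrier in electronic energy with zero-point energy above the separated molecules at ωB97M-V/def2-TZVP//B3LYP-D3(BJ)/def2-SVP in the gas phase that comes to 11.2 kcal/mol. The enthalpy of activation is the heat taken up at constant pressure in going from the separated molecules to the saddle point. Here the step has a barrier in enthalpy above the separated molecules at ωB97M-V/def2-TZVP//B3LYP-D3(BJ)/def2-SVP in the gas phase that comes to 10.6 kcal/mol. Free energy is the next stop, and the calculation yields a barrier in free energy (harmonic, 1 atm) above the separated molecules at ωB97M-V/def2-TZVP//B3LYP-D3(BJ)/def2-SVP in the gas phase that comes to 23.6 kcal/mol. A different treatment of the low modes gives a barrier in free energy (low modes after Grimme, 1 atm) above the separated molecules at ωB97M-V/def2-TZVP//B3LYP-D3(BJ)/def2-SVP in the gas phase that comes to 24.1 kcal/mol.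

The standard state is the last switch in this series. With the harmonic treatment, that switch leads to a barrier in free energy (harmonic, 1 M) above the separated molecules at ωB97M-V/def2-TZVP//B3LYP-D3(BJ)/def2-SVP in the gas phase that comes to 21.7 kcal/mol. With the other treatment of the low modes, the same switch leads to a barrier in free energy (low modes after Grimme, 1 M) above the separated molecules at ωB97M-V/def2-TZVP//B3LYP-D3(BJ)/def2-SVP in the gas phase that comes to 22.2 kcal/mol.

What happens if the structures stay as they are and the method of the energy calculation changes? On the geometries optimised at B3LYP-D3(BJ)/def2-SVP, the saddle point's and those of the minima on both sides, the barrier in electronic energy above the separated molecules in the gas phase comes to 4.7 kcal/mol at B3LYP-D3(BJ)/def2-SVP, 8.3 kcal/mol at M06-2X/6-311+G(d,p), 6.9 kcal/mol at M06-2X/6-31G(d), 4.5 kcal/mol at PBE0-D3(BJ)/def2-TZVP and 9.7 kcal/mol at ωB97M-V/def2-TZVP. Now take those values one at a time. Set against B3LYP-D3(BJ)/def2-SVP, M06-2X/6-311+G(d,p)//B3LYP-D3(BJ)/def2-SVP raises the barrier, counted from the separated molecules, by 3.6 kcal/mol, both in electronic energy in the gas phase. Likewise, set against B3LYP-D3(BJ)/def2-SVP, M06-2X/6-31G(d)//B3LYP-D3(BJ)/def2-SVP raises the barrier, counted from the separated molecules, by 2.2 kcal/mol, both in electronic energy in the gas phase. And in the same comparison, set against B3LYP-D3(BJ)/def2-SVP, PBE0-D3(BJ)/def2-TZVP//B3LYP-D3(BJ)/def2-SVP moves the barrier, counted from the separated molecules, by 0.2 kcal/mol, which counts as about the same, both in electronic energy in the gas phase.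

One question remains: how does the barrier respond to a continuum around the molecules? Going from the gas phase to a conductor-like polarizable continuum model of acetonitrile at B3LYP-D3(BJ)/def2-SVP, in electronic energy, lowers the barrier, counted from the separated molecules, by 4.0 kcal/mol. With the second model of that solvent, going from the gas phase to the SMD (solvation model based on density) continuum model of acetonitrile at B3LYP-D3(BJ)/def2-SVP, in electronic energy, lowers the barrier, counted from the separated molecules, by 4.4 kcal/mol. For the other solvent, going from the gas phase to a conductor-like polarizable continuum model of toluene at B3LYP-D3(BJ)/def2-SVP, in electronic energy, lowers the barrier, counted from the separated molecules, by 2.1 kcal/mol, and going from the gas phase to the SMD (solvation model based on density) continuum model of toluene at B3LYP-D3(BJ)/def2-SVP, in electronic energy, lowers the barrier, counted from the separated molecules, by 1.7 kcal/mol.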